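On the left of `COc1ccccc1[C@H:1]1[O:8][C:6](=O)[C:3]1(C)C>>COc1ccccc1[CH:1]=[C:3](C)C.O=[C:6]=[O:8]`, C1 carries one hydrogen and an aryl group, a benzene ring with a methoxy group on the ring carbon next to the one bonded to C1, while C3 carries two methyl groups and no hydrogen. As drawn, from left to right, this step is a loss of carbon dioxide from a beta-lactone ([2+2] cycloreversion to an alkene).

The ring of the reactant has four atoms, and the order around it is C1, O8, C6, C3, with C3 bonded back to C1. C6 carries the carbonyl oxygen outside the ring and, with O8, makes up the ester group of the ring. O8 is bonded to C1 and C6 alone. C1 is the one stereocentre of the reactant, with the configuration as drawn; C3, with its two identical methyl groups, is none.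

Every bond of this ring is among those that change. C3-C6 breaks, which parts C3 from the carbonyl carbon. C1-O8 breaks, which parts the benzylic carbon C1 from the ring oxygen. These two bonds stand opposite each other in the ring. The remaining two also stand opposite each other: C3-C1 rises to a double bond, and O8-C6 rises to a double bond. No new sigma bond joins any two atoms that were apart in the reactant, and none of the bonds of the aryl group or of its methoxy group is among those that change.

Two molecules stand on the right. In the alkene, the new double bond joins a carbon bearing hydrogen and the aryl group to a carbon bearing two methyl groups, and the stereocentre is gone. In carbon dioxide, C6 now bears two double bonds to oxygen.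

Counted from the reactant at its lowest located minimum; in this class one molecule passes through the saddle point; all at B3LYP-D3(BJ)/def2-SVP, geometries and harmonic frequencies too, as an ideal gas at 298.15 K and 1 atm. From electronic to Gibbs free energy a barrier adds three changes: zero-point energy, thermal enthalpy, and entropy times minus the temperature. 37.2 kcal/mol in electronic energy, 34.0 kcal/mol in free energy: a correction of -3.2 kcal/mol. One molecule keeps its translation and nearly all its rotation: the entropy term alone comes to -1.1 kcal/mol. In the 170 reactions counted for this class the median correction is -2.9 kcal/mol, four in five from -3.4 kcal/mol to -2.3 kcal/mol; here it lies inside that range. A margin of 0.6 kcal/mol around the electronic barrier less 2.9 kcal/mol took in at least four in five of these reactions: keep it for a further reaction. For this reaction the median correction gives 34.3 kcal/mol, the computed barrier 34.0 kcal/mol: a gap of 0.3 kcal/mol, inside the margin.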